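`Cl[C:2]1=[CH:4][CH:6]=[CH:7]C1.FC(F)[CH:8]=[O:1]>>FC(F)[C@H:8]1[C@@:2]2(Cl)C[C@H:7]([CH:6]=[CH:4]2)[O:1]1`

`Cl[C:2]1=[CH:4][CH:6]=[CH:7]C1.c1coc([CH:8]=[O:1])n1>>Cl[C@:2]12C[C@H:7]([CH:6]=[CH:4]1)[O:1][C@H:8]2c1ncco1`

Taken from left to right as drawn, each of the two reactions is a hetero-Diels-Alder reaction of a diene with a heterodienophile.

One thing separates the two drawings: the group on C8, a difluoromethyl group in the difluoromethyl member and an oxazol-2-yl group in the oxazol-2-yl member. On the left-hand side of each reaction stand two separate molecules. One is the five-membered carbon ring with chlorine on C2, a double bond between C2 and C4, a second between C6 and C7, and a methylene carbon linking C7 back to C2. The other is an aldehyde, its carbon C8 double-bonded to O1. On the right-hand side stands a single bicyclic molecule. C2-C8 forms and C7-O1 forms, and these two new bonds close a six-membered ring of C2, C4, C6, C7, O1 and C8, with the methylene carbon bridging C2 and C7. C8-O1 drops to a single bond, as do C2-C4 and C6-C7, and C4-C6 rises to a double bond. The varied group sits directly on an atom whose bonds change, on both sides: on the left on the aldehyde carbon, on the right on a ring carbon bonded to C2 and O1.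

At neither level is a structure relaxed again: reactants and products stand as optimised at B3LYP-D3(BJ)/def2-SVP; the reaction energies compared are electronic ones, for the gas phase; both reaction energies are defined alike: the difference between the separate, relaxed molecules of the two sides, with the left-hand side subtracted; lower means more negative or less positive, and a lower member is named only where the two differ by more than 1.0 kcal/mol.

At B3LYP/def2-SVP the difluoromethyl member shows a reaction energy of -7.9 kcal/mol, the oxazol-2-yl member one of -1.1 kcal/mol: a difference of 6.8 kcal/mol, and the difluoromethyl member lies lower.

The difluoromethyl member has a reaction energy of -15.3 kcal/mol at B3LYP-D3(BJ)/def2-SVP, the oxazol-2-yl member one of -9.3 kcal/mol: a difference of 6.0 kcal/mol, and the difluoromethyl member lies lower.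

Subtracting the difluoromethyl member's reaction energy from the oxazol-2-yl member's gives the energy of a formal exchange: the oxazol-2-yl member's reaction forwards, the difluoromethyl member's backwards.

The shifts from B3LYP/def2-SVP to B3LYP-D3(BJ)/def2-SVP are -7.4 kcal/mol (the difluoromethyl member) and -8.2 kcal/mol (the oxazol-2-yl member); with its sign, the difference is +6.8 kcal/mol before and +6.0 kcal/mol after the change, 0.8 kcal/mol apart.

The count for this class covers 1,499 pairs built from 1,358 reactions: one reaction energy shifts by 6.8 kcal/mol and a pair's difference by 0.4 kcal/mol (median sizes); in eight pairs out of ten the difference changes by 1.3 kcal/mol at most; a lower member can be named at B3LYP/def2-SVP in 1,148 pairs: at B3LYP-D3(BJ)/def2-SVP the same member is lower in 1,013, the other in 6, and the call is too close in 129; the pairs counted for the class include this pair.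

If a pair is a new one of this class, no correction is applied: the difference at B3LYP/def2-SVP is taken over at B3LYP-D3(BJ)/def2-SVP, and eight times out of ten that misses by 1.3 kcal/mol or less; the lower member stays the lower in 1,013 of 1,148 pairs that can be ranked; a difference changes by 0.4 kcal/mol in the median, a reaction energy on its own shifts by 6.8 kcal/mol: at least twice as much; agreement between the two settings is counted; the accuracy of either level is a separate matter.

The rule, applied to this pair, misses by 0.8 kcal/mol, within the 1.3 kcal/mol allowed; and the difluoromethyl member keeps the lower reaction energy from B3LYP/def2-SVP to B3LYP-D3(BJ)/def2-SVP.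

How often such an estimate holds was counted on some computed cases of the class; for further cases it may hold less often.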